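Start with the groups on and next to the reacting atoms of this step: `CC(=O)[C:9]1=[C:2](C)[C@@H:8]2CC[C@H:5]1[C:1]2=[O:3]>>CC(=O)[C:9]1=[CH:5]CC[CH:8]=[C:2]1C.[C-:1]#[O+:3]`. As drawn, from left to right, this step is a cheletropic loss of carbon monoxide from a cyclic ketone to a diene. What stands on the left? A bridged bicyclic ketone: a six-membered ring with a one-carbon bridge across it. That bridge is the carbonyl carbon C1, double-bonded to O3 and singly bonded to the ring carbons C8 and C5. Which groups are near? C8 and C5 each carry one hydrogen, and two methylene groups link them on one side. On the other side, C8 is bonded to C2, which bears a methyl group, and C5 is bonded to C9, which bears an acetyl group; C2 and C9 share the ring's double bond. What stands on the right? You see two molecules: the diene, a six-membered ring with no bridge, and carbon monoxide, drawn with a triple bond between C1 and O3, a negative charge on C1 and a positive charge on O3. Which bonds are gone? C8-C1 breaks and C5-C1 breaks. Which are new? No new pair of atoms is bonded on the right. C8-C2 rises to a double bond, C9-C5 rises to a double bond, and C2-C9 drops to a single bond. Both levels are run on one set of geometries, from B3LYP-D3(BJ)/def2-SVP; the energies are electronic, in the gas phase; reaction energies are differences between the separate, relaxed molecules of the two sides. This step's reaction energy is 14.6 kcal/mol at B3LYP-D3(BJ)/def2-SVP and 8.4 kcal/mol at B3LYP-D3(BJ)/def2-TZVP: the reaction energy shifts by -6.2 kcal/mol. In this class, with 454 steps counted, the shift has its median at -6.3 kcal/mol; -6.9 kcal/mol to -5.6 kcal/mol holds eight of ten; this step, one of those counted, lies inside that span. On a further step of the class, take 6.3 kcal/mol off the value at B3LYP-D3(BJ)/def2-SVP, and the result estimates its reaction energy at B3LYP-D3(BJ)/def2-TZVP, give or take 0.7 kcal/mol (how far the span above reaches from its median); that margin is on the change of level alone. For this step the rule yields 14.6 kcal/mol less 6.3 kcal/mol, that is 8.3 kcal/mol; at B3LYP-D3(BJ)/def2-TZVP the calculation gives 8.4 kcal/mol; 0.1 kcal/mol apart, inside the margin.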